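The methoxy member: `CC[C:1](C)=[N+:8]=[N-:2].CO[C:6]#[CH:3]>>CC[C@:1]1(C)[N:8]=[N:2][C:6](OC)=[CH:3]1`. The methyl member: `CC[C:1](C)=[N+:8]=[N-:2].C[C:6]#[CH:3]>>CC[C@@:1]1(C)[N:8]=[N:2][C:6](C)=[CH:3]1`. Taken from left to right as drawn, the one reaction is a 1,3-dipolar cycloaddition of a diazo compound to an alkyne and so is the other.

The methoxy member and the methyl member share one left-hand partner, a diazo compound in which C1 carries a methyl group and an ethyl group and is bonded to N8, with N2 at the end of the chain; N8 bears the positive formal charge and N2 the negative one. The other partner on each left-hand side is a terminal alkyne, with a hydrogen on C3 and a triple bond between C3 and C6. Each right-hand side is one neutral molecule with a five-membered ring of C1, N8, N2, C6 and C3. The new bonds in both reactions are C1-C3 and N2-C6. C1-N8 drops to a single bond, C3-C6 drops to a double bond, and the formal charges on N8 and N2 are gone. The one group that is changed stands on C6: a methoxy group, bonded through its oxygen, in the methoxy member, and a methyl group in the methyl member. On the left-hand side it sits on an alkyne carbon, on the right-hand side on a ring carbon; on both sides that carbon is C6, an atom whose bonds change.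

A difference of 1.0 kcal/mol or less is too close to call; above that, the lower reaction energy is the more negative or less positive one; the reaction energies compared come from the single level B3LYP-D3(BJ)/def2-SVP, for the gas phase; for both members the reaction energy is taken between the separate, relaxed molecules of the two sides, right-hand side less left-hand side; the four numbers rest on the structures optimised at B3LYP-D3(BJ)/def2-SVP, on which the harmonic frequencies are computed at the same level; zero-point correction means adding, for each molecule, the energy that its harmonic vibrations keep at absolute zero. The methoxy member has a reaction energy of -66.0 kcal/mol in electronic energy, the methyl member one of -56.3 kcal/mol: the methoxy member is lower in reaction energy by 9.7 kcal/mol. The methoxy member's reaction energy in the zero-point-corrected energy amounts to -61.1 kcal/mol, the methyl member's to -51.3 kcal/mol: the methoxy member is lower in reaction energy by 9.8 kcal/mol. Run the methyl member's reaction forwards and the methoxy member's backwards, on paper: the energy of that exchange is the methyl member's reaction energy less the methoxy member's. As the kind of energy changes, the methoxy member's reaction energy shifts by +4.9 kcal/mol, the methyl member's by +5.0 kcal/mol; with its sign, the difference is +9.7 kcal/mol before and +9.8 kcal/mol after the change, 0.1 kcal/mol apart. For 329 pairs from 315 reactions of the class, one reaction energy shifts by 4.7 kcal/mol and a pair's difference by 0.2 kcal/mol (median sizes); in eight pairs out of ten the difference changes by 0.5 kcal/mol at most; a lower member can be named in electronic energy in 261 pairs: in the zero-point-corrected energy the same member is lower in 257, the other in none, and the call is too close in 4; this pair was itself counted. Looking ahead to the next pair of this class, the difference in electronic energy is kept as the estimate in the zero-point-corrected energy, with 0.5 kcal/mol either way covering eight cases out of ten; the lower member stays the lower in 257 of 261 pairs that can be ranked; for a single reaction energy the median shift is 4.7 kcal/mol, two times the difference's 0.2 kcal/mol or more; the counts compare one setting with the other and give no verdict on the harmonic treatment. Held against that rule, this pair's difference changes by 0.1 kcal/mol, within the rule's 0.5 kcal/mol; the methoxy member stays the lower member, in electronic energy and in the zero-point-corrected energy.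

How often such an estimate holds was counted on some computed cases of the class; for further cases it may hold less often.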